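`O=[c:3]1[o:9][n:8][c:5](-[c:6]2ccc(-c3ccoc3)o2)[o:1]1`

C5 carries a furan ring through C6, and that furan bears a second furan ring on its other carbon next to the ring oxygen. C5 itself sits in a five-membered ring with O1, C3, O9 and N8. C3 is a carbonyl carbon flanked by O1 and O9, and N8 links O9 to C5. The reaction as drawn is `O=[c:3]1[o:9][n:8][c:5](-[c:6]2ccc(-c3ccoc3)o2)[o:1]1>>O=[C:3]=[O:9].c1cc(-c2cc[c:6]([N:8]=[C:5]=[O:1])o2)co1`. As drawn, from left to right, this step is a loss of carbon dioxide from a dioxazolone to an isocyanate (the Lossen type). Reading the drawing, one new bond forms, C6-N8, and three break: C6-C5, N8-O9 and C3-O1. So C6 and its furan end up on N8, C3 leaves with O9 and its carbonyl oxygen, and C5 stays with N8 and O1.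

From these structures the forecaster reasoned that N8-O9 would be the weakest link in the ring. It expected C3-O1 to let go along with N8-O9 as carbon dioxide departed. The forecaster thought that C6-C5 should loosen only once electron deficiency had built up at N8. N8-O9 would therefore stretch ahead of any slide of C6 across to N8. The forecaster argued that the furan would be a good migrating group and that the barrier should be lowered by it. The forecaster judged that the transition state would be central. The forecaster pictured two stages through that single transition state, with ring cleavage and then migration.

In the calculation, unless something else is named, an energy here is an electronic energy at B3LYP-D3(BJ)/def2-SVP in the gas phase and a barrier is counted from the minimum at the reactant end of the path. For the bonds, the charges are IAO charges and the bond orders are of Wiberg's kind, in the IAO basis. At C6 and N8, the pair that must join, the point at 2% of the stretch of the path in which the bonds change has an electronic energy at B3LYP-D3(BJ)/def2-SVP in the gas phase of 11.6 kcal/mol above the minimum at the reactant end of the path, with 2.34 Å for C6-N8 (bond order 0.02), 1.48 Å for C6-C5 (1.01), 1.50 Å for N8-O9 (0.93), 1.50 Å for C3-O1 (0.85).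

Where does the transition state lie? The transition state is reached at 30% of the stretch of the path in which the bonds change. The blind forecast that the transition state would be central holds: the four forming and breaking bonds have made 43% of their change in bond order at the transition state, on average: by that measure (under 40% early, over 60% late) it is central; where it lies on the way, in per cent of the stretch, is another measure.

Now the height of that saddle. With the energies recomputed on the same geometry, the climb comes out as a barrier of 42.7 kcal/mol above the minimum at the reactant end of the path, in electronic energy at ωB97M-V/def2-TZVP//B3LYP-D3(BJ)/def2-SVP in the gas phase. The path's own energies give a barrier of 38.6 kcal/mol above the minimum at the reactant end of the path, in electronic energy at B3LYP-D3(BJ)/def2-SVP in the gas phase. The blind forecast of 32.0 kcal/mol for the barrier in electronic energy above the minimum at the reactant end of the path at B3LYP-D3(BJ)/def2-SVP in the gas phase was 6.6 kcal/mol too low.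

Do the four bonds change together or one after the other? The blind forecast that the path would run in two stages does not hold: along the path the bonds change in one stage. Within the ring, along the path C3-O1 and N8-O9 change together. Turning to the pair N8-O9 and C6-C5, the blind forecast that N8-O9 would change before C6-C5 along the path holds: along the path C6-C5 lags behind N8-O9. At the ring bonds, C3-O1 has made half of its change by 20% of the stretch of the path in which the bonds change, and N8-O9 has made half of its change by 24% of that stretch. For the carbon that moves, C6-N8 has made half of its change by 52% of that stretch, and C6-C5 has made half of its change by 67% of that stretch.

Back at C6 and N8, the point at 100% of the stretch of the path in which the bonds change has an electronic energy at B3LYP-D3(BJ)/def2-SVP in the gas phase of 19.7 kcal/mol below the minimum at the reactant end of the path, with 1.41 Å for C6-N8 (bond order 0.97), 2.03 Å for C6-C5 (0.09), 2.74 Å for N8-O9 (0.00), 2.57 Å for C3-O1 (0.01). From the point at 100% of that stretch the energy has 26.3 kcal/mol yet to fall to the minimum at the product end of the path. The calculation puts the whole step at a reaction energy of -46.0 kcal/mol between the minima at the two ends of the path, in electronic energy at B3LYP-D3(BJ)/def2-SVP in the gas phase.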